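As drawn in `CC(C)O[C@@H]1C[C@@H:6]2[CH:8]=[N:1][C@H:7]1[N:3]=[N:9]2>>CC(C)O[C@@H]1C[CH:6]=[CH:8][N:1]=[CH:7]1.[N:9]#[N:3]`, C7 carries N3 and N1 and stands next to the carbon that bears the isopropoxy group, while C6 carries N9 and C8 and stands next to a methylene group. C6 and C7 are the bridgeheads of the bicyclic reactant, linked by three bridges: N9 and N3 with a double bond between them, C8 and N1 with a double bond between them, and a saturated two-carbon bridge with the ether oxygen on it. The step drawn here, read from left to right, is a retro-Diels-Alder loss of dinitrogen from the bicyclic adduct of an azine and an alkene. C6-N9 breaks and N3-C7 breaks, N3-N9 rises to a triple bond, and the two nitrogen atoms leave as dinitrogen. In the remaining ring, C6-C8 rises to a double bond, C7-N1 rises to a double bond and N1-C8 drops to a single bond.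

Three questions stay open. How high is the saddle point above the reactant? How far does that height move from one kind of energy to the next? And where does the step end?

Barriers are counted from the reactant at its lowest located minimum; unless something else is named they are given in electronic energy, in the gas phase, at ωB97M-V/def2-TZVP//B3LYP-D3(BJ)/def2-SVP. The climb to the saddle point comes out as an 11.3 kcal/mol barrier in electronic energy above the reactant at its lowest located minimum at ωB97M-V/def2-TZVP//B3LYP-D3(BJ)/def2-SVP in the gas phase. Zero-point energy is the next term, and with it the calculation has a 9.4 kcal/mol barrier in electronic energy with zero-point energy above the reactant at its lowest located minimum at ωB97M-V/def2-TZVP//B3LYP-D3(BJ)/def2-SVP in the gas phase.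

The enthalpy of activation is the heat content of the saddle point minus that of the reactant, which brings in the thermal energy of the molecule as well as its zero-point energy. For this saddle point the computed value is a 9.6 kcal/mol barrier in enthalpy above the reactant at its lowest located minimum at ωB97M-V/def2-TZVP//B3LYP-D3(BJ)/def2-SVP in the gas phase.

Harmonic free energy comes next, with a 9.0 kcal/mol barrier in free energy (harmonic, 1 atm) above the reactant at its lowest located minimum at ωB97M-V/def2-TZVP//B3LYP-D3(BJ)/def2-SVP in the gas phase. The treatment of low modes is a further choice, and the Grimme treatment gives a 9.1 kcal/mol barrier in free energy (low modes after Grimme, 1 atm) above the reactant at its lowest located minimum at ωB97M-V/def2-TZVP//B3LYP-D3(BJ)/def2-SVP in the gas phase. The standard state is the remaining choice. In the harmonic treatment it appears as a 9.0 kcal/mol barrier in free energy (harmonic, 1 M) above the reactant at its lowest located minimum at ωB97M-V/def2-TZVP//B3LYP-D3(BJ)/def2-SVP in the gas phase. With the Grimme treatment the step has a 9.1 kcal/mol barrier in free energy (low modes after Grimme, 1 M) above the reactant at its lowest located minimum at ωB97M-V/def2-TZVP//B3LYP-D3(BJ)/def2-SVP in the gas phase.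

The path closes with a -30.5 kcal/mol reaction energy in electronic energy between the minima at the two ends of the path at B3LYP-D3(BJ)/def2-SVP in the gas phase. The step carries a -32.9 kcal/mol reaction energy in electronic energy between the minima at the two ends of the path at ωB97M-V/def2-TZVP//B3LYP-D3(BJ)/def2-SVP in the gas phase.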